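Let us start at the board with what is drawn: `[BH3-:8][NH3+:3].Clc1cccc([N:1]=[CH2:7])c1>>[BH2:8][NH2:3].Clc1cccc([NH:1][CH3:7])c1`. On the left, B8 and N3 are bonded to each other. B8 carries a formal negative charge and N3 a formal positive one, and each bears three hydrogens, among them H8 on B8 and H3 on N3. In the partner, N1 is doubly bonded to C7, a methylene end, and N1 also bears an aryl ring with a chlorine meta to the nitrogen. On the right, H3-N1 and H8-C7 are new bonds, H3-N3 and B8-H8 are lost, and C7-N1 drops to a single bond.

The step drawn here, read from left to right, is a transfer of two hydrogens from an amine borane to an imine.

Now we take the saddle point of this step and ask: how high is it? In which kind of energy do we quote it, and from which zero do we count? We fix our convention. The setting, unless another is named: electronic energy, ωB97M-V/def2-TZVP//B3LYP-D3(BJ)/def2-SVP, the gas phase; a barrier is measured from the separated molecules. The calculation gives a barrier of 9.1 kcal/mol in electronic energy above the separated molecules at ωB97M-V/def2-TZVP//B3LYP-D3(BJ)/def2-SVP in the gas phase.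

Let us go through the kinds of energy in turn, starting from that bare number. One step on, we read a barrier of 8.4 kcal/mol in electronic energy with zero-point energy above the separated molecules at ωB97M-V/def2-TZVP//B3LYP-D3(BJ)/def2-SVP in the gas phase. Enthalpy comes next, with a barrier of 7.5 kcal/mol in enthalpy above the separated molecules at ωB97M-V/def2-TZVP//B3LYP-D3(BJ)/def2-SVP in the gas phase. For free energy we write a barrier of 19.0 kcal/mol in free energy (harmonic, 1 atm) above the separated molecules at ωB97M-V/def2-TZVP//B3LYP-D3(BJ)/def2-SVP in the gas phase. A change in the treatment of the low modes gives a barrier of 20.1 kcal/mol in free energy (low modes after Grimme, 1 atm) above the separated molecules at ωB97M-V/def2-TZVP//B3LYP-D3(BJ)/def2-SVP in the gas phase.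

For a dissolved species, the standard state of a free energy is a reference of unit molar concentration in place of a reference pressure. On this reference the harmonic treatment gives a barrier of 17.1 kcal/mol in free energy (harmonic, 1 M) above the separated molecules at ωB97M-V/def2-TZVP//B3LYP-D3(BJ)/def2-SVP in the gas phase. The Grimme treatment comes to a barrier of 18.2 kcal/mol in free energy (low modes after Grimme, 1 M) above the separated molecules at ωB97M-V/def2-TZVP//B3LYP-D3(BJ)/def2-SVP in the gas phase.

That leaves the zero of the count. For two partners we have the separated molecules and the complex they form. How far apart do those two lie? Counted from the complex of the two partners the barrier in electronic energy at B3LYP-D3(BJ)/def2-SVP in the gas phase is 12.7 kcal/mol higher than counted from the separated molecules. One caution: in a basis of this size each partner borrows the other's basis functions once the two are close, which lowers the complex and the transition state by a few kcal/mol against the separated molecules (basis-set superposition). We return to our own setting and put the zero on the complex. The saddle point then stands at a barrier of 18.8 kcal/mol in electronic energy above the complex of the two partners at ωB97M-V/def2-TZVP//B3LYP-D3(BJ)/def2-SVP in the gas phase. On the same zero, the Grimme treatment gives a barrier of 18.2 kcal/mol in free energy (low modes after Grimme, 1 atm) above the complex of the two partners at ωB97M-V/def2-TZVP//B3LYP-D3(BJ)/def2-SVP in the gas phase.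

Where does the step lead? We note a -29.9 kcal/mol reaction energy in electronic energy between the minima at the two ends of the path at B3LYP-D3(BJ)/def2-SVP in the gas phase. We close on a -30.4 kcal/mol reaction energy in electronic energy between the minima at the two ends of the path at ωB97M-V/def2-TZVP//B3LYP-D3(BJ)/def2-SVP in the gas phase.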